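What stands on the reacting atoms of `CC[C@@]1(C=O)C[C@@H:8]2[C:5](=O)[O:6][C@H:7]1[CH:3]=[CH:1]2>>O=[C:5]=[O:6].CC[C@@]1(C=O)C[CH:8]=[CH:1][CH:3]=[CH:7]1`? C8 carries the lactone carbonyl carbon C5, and its other neighbours are a methylene group and C1. C7 carries the lactone oxygen O6, and it is bonded to C3 and to the quaternary carbon that bears the ethyl and aldehyde groups. C1 and C3 share the double bond of the bridge.

The step drawn here, read from left to right, is a retro-Diels-Alder loss of carbon dioxide from the bicyclic adduct of a 2-pyrone and an alkene.

Which bonds change? Two bonds break, C8-C5 and C7-O6, and this frees carbon dioxide, `O=[C:5]=[O:6]`, from the diene `CC[C@]1(C=O)[CH:7]=[CH:3][CH:1]=[CH:8]C1`. O6-C5 rises to a double bond. C8-C1 rises to a double bond, and so does C3-C7. C1-C3 drops to a single bond.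

What would one predict from these structures alone? The forecaster reasoned that two strong sigma bonds would have to break in one pericyclic extrusion. It reasoned that the bridged bicycle would lower the cost of that extrusion. The forecaster argued that carbon dioxide with its two strong double bonds should favour the products. It expected the opened bicycle and the conjugated diene to push the same way. It reasoned that two sigma bonds would be traded for two pi bonds. The forecaster concluded that the step should run downhill in electronic energy.

How high is the barrier? Unless the sentence names something else, read every energy as electronic energy at ωB97M-V/def2-TZVP on geometries from B3LYP-D3(BJ)/def2-SVP in the gas phase and every barrier as measured from the reactant at its lowest located minimum. The calculation finds a barrier that comes to 38.9 kcal/mol in electronic energy above the reactant at its lowest located minimum at ωB97M-V/def2-TZVP//B3LYP-D3(BJ)/def2-SVP in the gas phase. The blind forecast of 35.0 kcal/mol for the barrier in electronic energy above the reactant at its lowest located minimum at ωB97M-V/def2-TZVP//B3LYP-D3(BJ)/def2-SVP in the gas phase proved 3.9 kcal/mol too low.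

What does the kind of energy do to this number? Zero-point energy brings a barrier that comes to 36.4 kcal/mol in electronic energy with zero-point energy above the reactant at its lowest located minimum at ωB97M-V/def2-TZVP//B3LYP-D3(BJ)/def2-SVP in the gas phase. The enthalpy of activation is the enthalpy of the saddle point minus that of the reactant, with vibrational zero-point and thermal terms on top of the electronic energy. That quantity appears as a barrier that comes to 36.7 kcal/mol in enthalpy above the reactant at its lowest located minimum at ωB97M-V/def2-TZVP//B3LYP-D3(BJ)/def2-SVP in the gas phase. The free-energy figure is a barrier that comes to 36.1 kcal/mol in free energy (harmonic, 1 atm) above the reactant at its lowest located minimum at ωB97M-V/def2-TZVP//B3LYP-D3(BJ)/def2-SVP in the gas phase. The treatment of the low modes yields a barrier that comes to 36.2 kcal/mol in free energy (low modes after Grimme, 1 atm) above the reactant at its lowest located minimum at ωB97M-V/def2-TZVP//B3LYP-D3(BJ)/def2-SVP in the gas phase. For the other standard state, the calculation has a barrier that comes to 36.1 kcal/mol in free energy (harmonic, 1 M) above the reactant at its lowest located minimum at ωB97M-V/def2-TZVP//B3LYP-D3(BJ)/def2-SVP in the gas phase and a barrier that comes to 36.2 kcal/mol in free energy (low modes after Grimme, 1 M) above the reactant at its lowest located minimum at ωB97M-V/def2-TZVP//B3LYP-D3(BJ)/def2-SVP in the gas phase.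

What does the level of theory do? Level after level on the same structures (the saddle point and the minima on both sides, from B3LYP-D3(BJ)/def2-SVP), the barrier in electronic energy above the reactant at its lowest located minimum in the gas phase reads 31.9 kcal/mol at B3LYP-D3(BJ)/def2-SVP, 38.9 kcal/mol at M06-2X/6-311+G(d,p), 39.3 kcal/mol at ωB97X-D/def2-SVP, 37.0 kcal/mol at ωB97X-D/def2-TZVP and 38.9 kcal/mol at ωB97M-V/def2-TZVP. Taken one at a time, going from B3LYP-D3(BJ)/def2-SVP to M06-2X/6-311+G(d,p)//B3LYP-D3(BJ)/def2-SVP, in electronic energy in the gas phase, raises the barrier, counted from the reactant at its lowest located minimum, by 7.0 kcal/mol. Next, going from B3LYP-D3(BJ)/def2-SVP to ωB97X-D/def2-SVP//B3LYP-D3(BJ)/def2-SVP, in electronic energy in the gas phase, raises the barrier, counted from the reactant at its lowest located minimum, by 7.4 kcal/mol. Then, going from B3LYP-D3(BJ)/def2-SVP to ωB97X-D/def2-TZVP//B3LYP-D3(BJ)/def2-SVP, in electronic energy in the gas phase, raises the barrier, counted from the reactant at its lowest located minimum, by 5.1 kcal/mol.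

Where does the step lead? The path has a reaction energy that comes to -8.4 kcal/mol in electronic energy between the minima at the two ends of the path at ωB97M-V/def2-TZVP//B3LYP-D3(BJ)/def2-SVP in the gas phase. The geometry's level gives a reaction energy that comes to -11.5 kcal/mol in electronic energy between the minima at the two ends of the path at B3LYP-D3(BJ)/def2-SVP in the gas phase. The separated products show a reaction energy that comes to -2.2 kcal/mol in electronic energy between the separate, relaxed molecules of the two sides at ωB97M-V/def2-TZVP//B3LYP-D3(BJ)/def2-SVP in the gas phase. On the energy of the whole step, the blind forecast of -12.0 kcal/mol for the reaction energy in electronic energy between the separate, relaxed molecules of the two sides at ωB97M-V/def2-TZVP//B3LYP-D3(BJ)/def2-SVP in the gas phase proved 9.8 kcal/mol too low.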